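What is the barrier of the step below, and what number does it take in each kind of energy that can be quoted for one and the same saddle point?

The reactant `C[C@@H:5]1[CH:2]=[C:6](c2ccccn2)[CH2:7][N:9]=[N:8]1` is a six-membered ring of four carbons and two nitrogens. C5 carries a methyl group and is bonded to N8. C6 carries a pyridine ring, joined through the carbon beside the ring nitrogen, and is double-bonded to C2. C7 is a methylene group between C6 and N9, and N9 is double-bonded to N8.

The step as drawn is `C[C@@H:5]1[CH:2]=[C:6](c2ccccn2)[CH2:7][N:9]=[N:8]1>>C/[CH:5]=[CH:2]\[C:6](c1ccccn1)=[CH2:7].[N:9]#[N:8]`. The step drawn here, read from left to right, is a retro-Diels-Alder loss of dinitrogen from a 3,6-dihydropyridazine to a diene.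

Read from the drawing, C5-N8 and C7-N9 break, and the two nitrogens leave as dinitrogen, with N9-N8 rising to a triple bond. C5-C2 rises to a double bond, C6-C7 rises to a double bond, and C2-C6 drops to a single bond. The methyl group and the pyridine ring both remain on the carbon chain of the diene.

Three questions stand open. How high is the saddle point above the reactant? What becomes of that height on the way from the bare electronic energy through zero-point energy and enthalpy to free energy? Where does the step end?

What follows is electronic energy at ωB97M-V/def2-TZVP on geometries from B3LYP-D3(BJ)/def2-SVP in the gas phase wherever nothing else is named, with each barrier counted from the reactant at its lowest located minimum. The bare electronic energy comes first: the step has a barrier of 18.8 kcal/mol in electronic energy above the reactant at its lowest located minimum at ωB97M-V/def2-TZVP//B3LYP-D3(BJ)/def2-SVP in the gas phase. With zero-point energy included, the step has a barrier of 17.1 kcal/mol in electronic energy with zero-point energy above the reactant at its lowest located minimum at ωB97M-V/def2-TZVP//B3LYP-D3(BJ)/def2-SVP in the gas phase. Enthalpy is the next kind, and here the step has a barrier of 17.3 kcal/mol in enthalpy above the reactant at its lowest located minimum at ωB97M-V/def2-TZVP//B3LYP-D3(BJ)/def2-SVP in the gas phase. Free energy with harmonic modes comes after that, and the calculation arrives at a barrier of 17.0 kcal/mol in free energy (harmonic, 1 atm) above the reactant at its lowest located minimum at ωB97M-V/def2-TZVP//B3LYP-D3(BJ)/def2-SVP in the gas phase.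

The low modes are the next thing to vary. Treated after Grimme, they give a barrier of 17.0 kcal/mol in free energy (low modes after Grimme, 1 atm) above the reactant at its lowest located minimum at ωB97M-V/def2-TZVP//B3LYP-D3(BJ)/def2-SVP in the gas phase.

The standard state is the last thing to vary. The standard state of a free energy names the reference at which each species is taken: a fixed pressure for a gas, a fixed concentration for a dissolved species. On the concentration reference, the harmonic treatment gives a barrier of 17.0 kcal/mol in free energy (harmonic, 1 M) above the reactant at its lowest located minimum at ωB97M-V/def2-TZVP//B3LYP-D3(BJ)/def2-SVP in the gas phase. On that same reference, the low modes after Grimme give a barrier of 17.0 kcal/mol in free energy (low modes after Grimme, 1 M) above the reactant at its lowest located minimum at ωB97M-V/def2-TZVP//B3LYP-D3(BJ)/def2-SVP in the gas phase.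

Where does the step lead? The step has a reaction energy of -29.4 kcal/mol in electronic energy between the minima at the two ends of the path at B3LYP-D3(BJ)/def2-SVP in the gas phase. The step shows a reaction energy of -34.4 kcal/mol in electronic energy between the minima at the two ends of the path at ωB97M-V/def2-TZVP//B3LYP-D3(BJ)/def2-SVP in the gas phase.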